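`C[N+:2](=[CH2:8])[N-:1]C(=O)C(F)(F)F.C=CC[CH:9]=[CH2:6]>>C=CC[C@H:9]1[N:1](C(=O)C(F)(F)F)[N:2](C)[CH2:8][CH2:6]1`

`C[N+:2](=[CH2:8])[N-:1]C(=O)C(F)(F)F.COC(=O)[CH:9]=[CH2:6]>>COC(=O)[C@H:9]1[N:1](C(=O)C(F)(F)F)[N:2](C)[CH2:8][CH2:6]1`

The two reactions shown share their class: either one, taken from left to right as drawn, is a 1,3-dipolar cycloaddition of an azomethine imine to an alkene.

One group separates these two reactions: the allyl member has an allyl group on C9, the methoxycarbonyl member a methoxycarbonyl group on C9. Start with what goes in. The left-hand side of each reaction holds two molecules. The first is the azomethine imine, common to both members: a methylene carbon, C8, is double-bonded to N2, which carries a methyl group and a formal plus charge, and N2 is joined to N1, which carries a trifluoroacetyl group and a formal minus charge. The second is the alkene, with its double bond between C6 and C9; C6 is a methylene end. Now what comes out. The right-hand side of each reaction is one neutral molecule with a five-membered ring, made up of N1, N2, C8, C6 and C9. Two bonds form in both members: C8-C6 and N1-C9. The C8-N2 bond drops to a single bond, and the C6-C9 bond drops to a single bond. The changed group sits directly on C9, an atom whose bonds change: on the left-hand side at one end of the alkene double bond, on the right-hand side on the ring carbon bonded to N1 and C6. The allyl group is attached through its methylene carbon, the methoxycarbonyl group through its carbonyl carbon.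

Reaction energies are ranked with their signs, the more negative being the lower, and not ranked at 1.0 kcal/mol or less apart; a reaction energy is, for both members, the difference between the separate, relaxed molecules of the two sides, left-hand side subtracted from right-hand side; structures are not part of the comparison: reactants and products are those optimised at B3LYP-D3(BJ)/def2-SVP for both levels; the four reaction energies are electronic energies, computed for the gas phase.

The reaction energies at B3LYP-D3(BJ)/def2-SVP are -48.4 kcal/mol (the allyl member) and -44.9 kcal/mol (the methoxycarbonyl member), so that the allyl member lies 3.5 kcal/mol lower.

At ωB97M-V/def2-TZVP, -49.3 kcal/mol is computed as the reaction energy of the allyl member, -45.8 kcal/mol as that of the methoxycarbonyl member; the difference comes to 3.5 kcal/mol, and the lower value belongs to the allyl member.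

On paper, the methoxycarbonyl member's reaction forwards and the allyl member's backwards add up to an exchange, whose energy is the methoxycarbonyl member's reaction energy less the allyl member's.

From B3LYP-D3(BJ)/def2-SVP to ωB97M-V/def2-TZVP, -0.9 kcal/mol is the shift of the allyl member's reaction energy and -0.9 kcal/mol that of the methoxycarbonyl member's: the difference stays at +3.5 kcal/mol, the same to the tenth.

Within the class (288 counted pairs from 303 reactions), signs aside, the median is 2.0 kcal/mol for a reaction energy's shift and 0.5 kcal/mol for a difference's change, and 1.0 kcal/mol bounds the change in eight pairs out of ten; for the 200 pairs that can be ranked at B3LYP-D3(BJ)/def2-SVP, the ranking at ωB97M-V/def2-TZVP is the same in 180, reversed in none and too close to call in 20; the pairs counted for the class include this pair.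

On a further pair from this class, the difference at B3LYP-D3(BJ)/def2-SVP serves as the estimate at ωB97M-V/def2-TZVP, to within 1.0 kcal/mol eight times out of ten; of the 200 ranked pairs the ranking survives in 180; for a single reaction energy the median shift is 2.0 kcal/mol: at least twice a difference's 0.5 kcal/mol; agreement between the two settings is counted; the accuracy of either level is a separate matter.

The rule holds exactly here: the difference is the same to the tenth at both settings; the allyl member stays the lower member, at B3LYP-D3(BJ)/def2-SVP and at ωB97M-V/def2-TZVP.

How often such an estimate holds was counted on some computed cases of the class; for further cases it may hold less often.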